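`[CH:8]#[N+:4][NH-:7].C/[N:3]=[CH:9]/CC(F)F`

Ring to watch: five atoms, C8, N4, N7, C9 and N3, closed in the product of this step as drawn: `[CH:8]#[N+:4][NH-:7].C/[N:3]=[CH:9]/CC(F)F>>C[N:3]1[CH:8]=[N:4][NH:7][C@H:9]1CC(F)F`. As drawn, from left to right, this step is a 1,3-dipolar cycloaddition of a nitrile imine to an imine.

The three-atom molecule `[CH:8]#[N+:4][NH-:7]` is neutral overall and drawn with separated charges. C8 is a terminal carbon with one hydrogen, triple-bonded to N4, which carries the formal plus charge; N7, at the other end, bears one hydrogen and the formal minus charge. The other molecule, `C/[N:3]=[CH:9]/CC(F)F`, is the imine: N3 carries a methyl group and is double-bonded to C9. C9 carries one hydrogen and a difluoroethyl chain, attached through its methylene end, with both fluorines on the outer carbon.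

The product side is one molecule, `C[N:3]1[CH:8]=[N:4][NH:7][C@H:9]1CC(F)F`, a five-membered ring with no formal charges. Two bonds are new. C8-N3 forms, joining the terminal carbon to the imine nitrogen, and N7-C9 forms, joining the nitrogen that bore the minus charge to the imine carbon. N3-C9 drops to a single bond. C8-N4 is drawn triple on the left and double on the right. No drawn connection between two atoms is gone. The methyl group on N3 and the difluoroethyl chain on C9 now stand on neighbouring ring atoms, and C9 is drawn as a stereocentre.

Throughout this class two molecules become one; a single level serves throughout, B3LYP-D3(BJ)/def2-SVP in the gas phase, for geometries and harmonic frequencies too; a reaction energy here is the product side's energy less the reactant side's, taken between the separate, relaxed molecules of the two sides. A correction of +6.4 kcal/mol leads from this step's reaction energy of -61.0 kcal/mol in electronic energy to -54.6 kcal/mol with zero-point energy. Zero-point energy is what vibrations hold even at absolute zero; one molecule made from two has more vibrations than the two had together. Leaving the class aside and counting all 22,029 computed steps in which two molecules become one, none larger than 28 non-hydrogen atoms, the corrections centre on a median of +4.5 kcal/mol, with four in five between +3.4 kcal/mol and +5.6 kcal/mol; a step of an unknown class can go by this: add 4.5 kcal/mol to its electronic reaction energy, give or take 1.1 kcal/mol. That count is mostly of cycloadditions, though, and a whole class of any kind can lie outside its margin. Among 49 counted steps of this class the median correction is +5.3 kcal/mol; +4.6 kcal/mol to +6.3 kcal/mol holds four in five; this step's own correction lies over that range. To estimate the reaction energy with zero-point energy of a further step of this class, add 5.3 kcal/mol to its electronic reaction energy and allow 1.0 kcal/mol (how far that range reaches from its median); it is the correction's spread that the margin measures: how accurate the reaction energy is at this level is another matter. The coarser rule, worked on this step, gives -56.5 kcal/mol where the calculation has -54.6 kcal/mol: 1.9 kcal/mol apart, outside the coarser rule's margin of 1.1 kcal/mol. The class's rule on this step: -61.0 kcal/mol plus 5.3 kcal/mol gives -55.7 kcal/mol, 1.1 kcal/mol from the computed -54.6 kcal/mol, outside the class's margin of 1.0 kcal/mol; of the two the class's rule lands nearer.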